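Looking at `CC[C:5](C)=[N+:3]=[N-:4].COC[N:6]=[CH2:7]>>CC[C@:5]1(C)[N:3]=[N:4][N:6](COC)[CH2:7]1`, what has to be made and broken to join C5 to C7 and N4 to N6?

The step drawn here, read from left to right, is a 1,3-dipolar cycloaddition of a diazo compound to an imine.

Two bonds form: C5-C7, carbon to carbon, and N4-N6, nitrogen to nitrogen. Let us go through the rest patiently. No pair of atoms joined on the left comes apart on the right, so no bond is broken outright. Two double bonds are redrawn: C5-N3 drops to a single bond, and C7-N6 drops to a single bond.

Now take the left side one molecule at a time. One partner is the diazo compound, whose carbon C5 bears an ethyl group and a methyl group. It is neutral overall, drawn with a positive charge on the middle nitrogen N3 and a negative charge on the end nitrogen N4. The other partner is the imine, in which C7 is a methylene end and N6 carries a methoxymethyl group.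

On the right stands a single molecule, a ring of five atoms running C5, N3, N4, N6, C7 and closing back to C5. Three nitrogen atoms stand in a row in this ring, and N3 and N4 carry no formal charge. C5 is now a stereocentre with four different substituents, and the product is drawn with one definite configuration there.

The two reaction energies told here are taken between the separate, relaxed molecules of the two sides, as the product side's energy less the reactant side's; the class is one in which two molecules become one; a single level serves throughout, B3LYP-D3(BJ)/def2-SVP in the gas phase, for geometries and harmonic frequencies too; 298.15 K, every species an ideal gas at 1 atm.

This step's reaction energy is -34.6 kcal/mol in electronic energy and -15.4 kcal/mol in free energy: a correction of +19.2 kcal/mol.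

+15.6 kcal/mol is the entropy term by itself: two freely moving molecules have become one, which trades translation and rotation for vibration; zero-point energy and thermal enthalpy make up the other +3.6 kcal/mol of the correction.

Taking every class together, over 22,021 computed steps in which two molecules become one, none larger than 28 non-hydrogen atoms, the correction has a median of +18.1 kcal/mol, and four in five lie between +16.1 kcal/mol and +19.7 kcal/mol; so a step of no known class is estimated by its electronic reaction energy plus 18.1 kcal/mol, with 2.0 kcal/mol as the margin. That count is mostly of cycloadditions, though, and a whole class of any kind can lie outside its margin, often at about 15 kcal/mol.

Counting this class alone, 68 steps give a median correction of +18.6 kcal/mol, four in five between +17.5 kcal/mol and +19.5 kcal/mol; this step lies inside that range.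

Knowing the class sharpens the estimate: add 18.6 kcal/mol to the electronic reaction energy of a further step to reach the one in free energy, margin 1.1 kcal/mol, as far as that range reaches from the median; both margins are on the correction between the two kinds of energy, neither on the level's own error.

On this step the coarser rule gives -16.5 kcal/mol against -15.4 kcal/mol computed: 1.1 kcal/mol apart, inside the coarser rule's margin of 2.0 kcal/mol.

Worked with the class's median, -34.6 kcal/mol plus 18.6 kcal/mol comes to -16.0 kcal/mol, 0.6 kcal/mol from the computed -15.4 kcal/mol, inside the class's margin of 1.1 kcal/mol; the nearer estimate is the class's.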